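In `C[N-:4][N+:7]#[C:6]c1cc(F)cc(F)c1.FC(F)(F)[C:1]#[N:5]>>C[n:4]1[n:7][c:6](-c2cc(F)cc(F)c2)[n:5][c:1]1C(F)(F)F`, the bonds to be made are C6-N5 and N4-C1, and the two bonds drawn as triple bonds in the starting materials, C6-N7 and N5-C1, both end up inside the product ring. The step drawn here, read from left to right, is a 1,3-dipolar cycloaddition of a nitrile imine to a cyano group. Partner A is `C[N-:4][N+:7]#[C:6]c1cc(F)cc(F)c1`, which bears N4, C6 and N7, and partner B is `[N:5]#[C:1]C(F)(F)F`, which bears C1 and N5. In partner A, N4 carries the formal negative charge and a methyl group, N7 carries the formal positive charge and no substituent, and C6 bears a phenyl ring with two fluorine atoms. In partner B, C1 bears a trifluoromethyl group, and N5 is the bare end of the triple bond. Each new bond joins one end of partner A to one end of partner B. The product is built on a five-membered ring with three nitrogen atoms and two carbon atoms.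

Several questions arise from these drawings. Does the path pass through an intermediate, or is there a single saddle point between the partners and the ring? Along the path the bonds change in one stage. How long are the two new contacts at that saddle point? The optimised structure shows lengths of 2.36 Å for C6-N5 and 2.16 Å for N4-C1 at the transition state. The finished ring has a C6-N5 distance of 1.36 Å at the product end of the path and an N4-C1 distance of 1.36 Å.

Distances alone leave open how much bonding exists at the saddle point. The bond orders are of Wiberg's kind, in the IAO basis and the charges are IAO charges, at B3LYP-D3(BJ)/def2-SVP. How far has each new bond come? The structure has a C6-N5 bond order of 0.17 at the transition state and an N4-C1 bond order of 0.25. C6-N5 stands at 13% of its change in bond order, and N4-C1 stands at 18% of its change in bond order. N4-C1 and C6-N5 are about equally far along at the transition state, with a synchronicity of 0.84 at the transition state. The two drawn triple bonds appear at this point with a C6-N7 bond order of 2.12 at the transition state and an N5-C1 bond order of 2.64. Where does the saddle point lie between the two ends of the path? On average the two forming bonds stand at 15% of their change in bond order, and this is an early transition state.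

Which way does charge pass between the partners? On partner A, the calculation places a charge of -0.31 e on N4 at the reactant end of the path and a charge of -0.23 e on N4 at the transition state. On partner B, the terminal nitrogen has a charge of -0.20 e on N5 at the reactant end of the path and a charge of -0.26 e on N5 at the transition state.

The energies come next, and unless something else is named, an energy here is an electronic energy at PBE0-D3(BJ)/def2-TZVP on geometries from B3LYP-D3(BJ)/def2-SVP in the gas phase and a barrier is counted from the complex of the two partners. How high is the step? The calculation gives a barrier of 4.4 kcal/mol above the complex of the two partners, in electronic energy at PBE0-D3(BJ)/def2-TZVP//B3LYP-D3(BJ)/def2-SVP in the gas phase. What does it cost to bend each partner into shape? The electronic distortion energy of partner A at B3LYP-D3(BJ)/def2-SVP in the gas phase, 10.4 kcal/mol, is larger than that of partner B, 5.4 kcal/mol. Opposite these costs stands an electronic interaction energy of -20.4 kcal/mol between the two distorted partners at the transition state at B3LYP-D3(BJ)/def2-SVP in the gas phase. Where does the step end? The ring lies at the close of the path, with a reaction energy of -93.7 kcal/mol between the minima at the two ends of the path, in electronic energy at PBE0-D3(BJ)/def2-TZVP//B3LYP-D3(BJ)/def2-SVP in the gas phase.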